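Which bonds have to be made, and which have to give way, in `C/[C:8](C1CC1)=[S+:3]\[O-:4].c1coc([C:9]#[CH:6])n1>>C[C@@:8]1(C2CC2)[S:3][O:4][CH:6]=[C:9]1c1ncco1`? C8-C9 and O4-C6 are the two new bonds. C8-S3 drops to a single bond, and C9-C6, drawn as a triple bond, ends up as a double bond. C8 carries a methyl group and a cyclopropyl group, C9 carries the oxazole ring, and C6 carries a hydrogen. On the right-hand side C8, S3, O4, C6 and C9 stand in a ring of five atoms.

As drawn, from left to right, this step is a 1,3-dipolar cycloaddition of a sulfine (a thiocarbonyl oxide) to an alkyne.

At the saddle point the reacting atoms form a ring of five atoms. The saddle point and the minima on both sides were optimised at B3LYP-D3(BJ)/def2-SVP, and every other level here is a single point on those geometries.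

What has to be known now? How high is the saddle point above the separated molecules, what energy lies between the two sides, and how far does each answer depend on the level? For the numbers, energies are given in electronic energy at B3LYP-D3(BJ)/def2-SVP in the gas phase, unless something else is named, and a barrier is counted from the separated molecules. The calculation gives a barrier of 7.7 kcal/mol in electronic energy above the separated molecules at B3LYP-D3(BJ)/def2-SVP in the gas phase. Between the two sides it has a reaction energy in electronic energy between the separate, relaxed molecules of the two sides at B3LYP-D3(BJ)/def2-SVP in the gas phase that comes to -67.5 kcal/mol.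

Is the barrier tied to this basis set? With the name of the functional kept and the basis set changed, the same geometries yield a barrier of 7.8 kcal/mol in electronic energy above the separated molecules at B3LYP-D3(BJ)/6-31G(d)//B3LYP-D3(BJ)/def2-SVP in the gas phase. For the two sides they yield a reaction energy in electronic energy between the separate, relaxed molecules of the two sides at B3LYP-D3(BJ)/6-31G(d)//B3LYP-D3(BJ)/def2-SVP in the gas phase that comes to -65.5 kcal/mol. Going from B3LYP-D3(BJ)/def2-SVP to B3LYP-D3(BJ)/6-31G(d)//B3LYP-D3(BJ)/def2-SVP, in electronic energy in the gas phase, moves the barrier, counted from the separated molecules, by 0.1 kcal/mol, which counts as about the same.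

What if the basis set of the geometry stays and the functional changes? On those geometries the calculation has a barrier of 12.8 kcal/mol in electronic energy above the separated molecules at ωB97X-D/def2-SVP//B3LYP-D3(BJ)/def2-SVP in the gas phase. The figure for the two sides is a reaction energy in electronic energy between the separate, relaxed molecules of the two sides at ωB97X-D/def2-SVP//B3LYP-D3(BJ)/def2-SVP in the gas phase that comes to -72.3 kcal/mol. Going from B3LYP-D3(BJ)/def2-SVP to ωB97X-D/def2-SVP//B3LYP-D3(BJ)/def2-SVP, in electronic energy in the gas phase, raises the barrier, counted from the separated molecules, by 5.1 kcal/mol.

Two levels remain, and they share one basis set, so the same three questions go to each in turn. The calculation now brings a barrier of 19.3 kcal/mol in electronic energy above the separated molecules at M06-2X/def2-TZVP//B3LYP-D3(BJ)/def2-SVP in the gas phase. Beside it stands a reaction energy in electronic energy between the separate, relaxed molecules of the two sides at M06-2X/def2-TZVP//B3LYP-D3(BJ)/def2-SVP in the gas phase that comes to -54.9 kcal/mol. And the shift? Going from B3LYP-D3(BJ)/def2-SVP to M06-2X/def2-TZVP//B3LYP-D3(BJ)/def2-SVP, in electronic energy in the gas phase, raises the barrier, counted from the separated molecules, by 11.6 kcal/mol.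

On the same geometries the remaining level carries a barrier of 19.5 kcal/mol in electronic energy above the separated molecules at ωB97M-V/def2-TZVP//B3LYP-D3(BJ)/def2-SVP in the gas phase. With it comes a reaction energy in electronic energy between the separate, relaxed molecules of the two sides at ωB97M-V/def2-TZVP//B3LYP-D3(BJ)/def2-SVP in the gas phase that comes to -55.7 kcal/mol. What remains to ask is the shift for this last one. Going from B3LYP-D3(BJ)/def2-SVP to ωB97M-V/def2-TZVP//B3LYP-D3(BJ)/def2-SVP, in electronic energy in the gas phase, raises the barrier, counted from the separated molecules, by 11.9 kcal/mol.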